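`C=C[C:5]#[N+:3][O-:8].CCO[C:1]#[CH:2]`

Five atoms make up the ring in which the bonds change: C5, N3 and O8 on one side, C1 and C2 on the other. The reaction as drawn is `C=C[C:5]#[N+:3][O-:8].CCO[C:1]#[CH:2]>>C=C[c:5]1[n:3][o:8][c:1](OCC)[cH:2]1`. As drawn, from left to right, this step is a 1,3-dipolar cycloaddition of a nitrile oxide to an alkyne. In the nitrile oxide `C=C[C:5]#[N+:3][O-:8]`, C5 carries a vinyl group and is joined by a triple bond to N3; N3 bears the formal positive charge and is bonded to O8, which bears the formal negative charge. The alkyne `[CH:2]#[C:1]OCC` has a triple bond between C1 and C2: C1 carries the ethoxy group and C2 carries a hydrogen. Two bonds form, C5-C2 and O8-C1, and they tie the two ends of the one molecule to the two ends of the other. Every atom of both molecules stands in the drawn product `C=C[c:5]1[cH:2][c:1](OCC)[o:8][n:3]1`: the vinyl group is on C5, the ethoxy group on C1, the hydrogen on C2, and O8 lies between N3 and C1. C5-N3 and C2-C1, both drawn triple in the reactants, are ring bonds there.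

For the path that joins these structures, here the level is B3LYP-D3(BJ)/def2-SVP in the gas phase, energies are told in electronic energy and a barrier is measured from the complex of the two partners, save where something else is named. Bonds are followed by length and order: the bond orders are of Wiberg's kind, in the IAO basis. Where on the path does the transition state lie? The transition state comes at 15% of the stretch of the path in which the bonds change. How far have the forming bonds come there? At the transition state the two forming bonds stand, on average, at 17% of their change in bond order; under 40% counts as early and over 60% as late, so it is early; the per cent of the stretch measures something else, the place on the way. How high does the transition state stand? The calculation gives a barrier that comes to 13.8 kcal/mol above the complex of the two partners, in electronic energy at B3LYP-D3(BJ)/def2-SVP in the gas phase. Beside it stands a barrier that comes to 18.2 kcal/mol above the complex of the two partners, in electronic energy at ωB97M-V/def2-TZVP//B3LYP-D3(BJ)/def2-SVP in the gas phase.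

The pairs to look at now are C5 with C2 and O8 with C1. 24% of the way along the stretch of the path in which the bonds change, the electronic energy at B3LYP-D3(BJ)/def2-SVP in the gas phase lies 11.8 kcal/mol above the complex of the two partners; C5-C2 measures 1.96 Å (bond order 0.49), O8-C1 measures 2.77 Å (0.17). Do C5-C2 and O8-C1 change together, or one after the other? Along the path O8-C1 lags behind C5-C2. Along the path the bonds change in one stage. C5-C2 reaches half of its change at 29% of the stretch of the path in which the bonds change, and O8-C1 reaches half of its change at 67% of that stretch.

The same two bonds, C5-C2 and O8-C1, stay in view. 75% of the way along the stretch of the path in which the bonds change, the electronic energy at B3LYP-D3(BJ)/def2-SVP in the gas phase lies 37.4 kcal/mol below the complex of the two partners; C5-C2 measures 1.47 Å (bond order 1.07), O8-C1 measures 1.95 Å (0.66). At 75% of that stretch the path is not yet at its end: the energy there lies 45.8 kcal/mol above the minimum at the product end of the path. The step comes out with a -83.2 kcal/mol reaction energy between the minima at the two ends of the path, in electronic energy at B3LYP-D3(BJ)/def2-SVP in the gas phase.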